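`C[Si](C)(C)C/[N:4]=[CH:5]/[CH:6]=[C:8](/C)[CH3:9]>>C[Si](C)(C)C[NH:4]/[CH:5]=[CH:6]\[C:8](C)=[CH2:9]`

`C/[C:8]([CH3:9])=[CH:6]/[CH:5]=[N:4]/C1CC1>>C[C:8](=[CH2:9])/[CH:6]=[CH:5]\[NH:4]C1CC1`

Read from left to right, both reactions drawn here are of one class: each is a [1,5] sigmatropic shift of hydrogen from a methyl group, cis to the imine carbon and facing the lone pair of nitrogen, to the nitrogen of a 1-azadiene, giving a dienamine.

One thing differs between the two structures, the group on N4. In the (trimethylsilyl)methyl member, a methylene joins N4 to a silicon that bears three methyl groups, so the silicon stands one carbon away from N4. In the cyclopropyl member, N4 is bonded directly to a carbon of a cyclopropyl ring. The rest of each reactant is the same chain: N4 is double-bonded to C5, C5 is singly bonded to C6, and C6 is double-bonded to C8. C8 carries two methyl groups, and one of them is the C9 methyl that holds H9. In both members, the H9-C9 bond breaks and the H9-N4 bond forms. The double bonds of the chain shift as drawn: C5-N4 drops to a single bond, C6-C5 rises to a double bond, C8-C6 drops to a single bond, and C9-C8 rises to a double bond. The changed group therefore sits on an atom that gains a bond. Each product is a dienamine: N4 bears the former H9, its own group and C5, while C8 carries the remaining methyl group and ends in the methylene C9.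

Gaps of 1.0 kcal/mol or less are left uncalled; both kinds of energy rest on the geometries computed at B3LYP-D3(BJ)/def2-SVP, and the harmonic frequencies are computed there too; for either member a barrier is the height above the reactant at its lowest located minimum; the level B3LYP-D3(BJ)/def2-SVP and the gas phase hold for every barrier here; for the free energies every molecule counts as an ideal gas at 1 atm and 298.15 K.

The (trimethylsilyl)methyl member comes to a barrier of 25.4 kcal/mol in electronic energy, the cyclopropyl member to one of 28.6 kcal/mol, a gap of 3.2 kcal/mol with the (trimethylsilyl)methyl member as the lower.

For the (trimethylsilyl)methyl member the barrier in free energy is 24.7 kcal/mol, for the cyclopropyl member it is 26.4 kcal/mol, a gap of 1.7 kcal/mol with the (trimethylsilyl)methyl member as the lower.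

Going from electronic energy to free energy, the barrier of the (trimethylsilyl)methyl member moves by -0.7 kcal/mol, that of the cyclopropyl member by -2.2 kcal/mol; the gap between the two, counted as the cyclopropyl member's barrier less the (trimethylsilyl)methyl member's, changes from +3.2 kcal/mol to +1.7 kcal/mol, by 1.5 kcal/mol.

Across 59 counted pairs of 47 reactions in this class, the sizes of the moves have these medians: 1.9 kcal/mol for a barrier, 0.4 kcal/mol for a gap; for eight of ten gaps the move is 0.9 kcal/mol or less; of the 44 pairs whose gap is called in electronic energy, the order is kept in free energy by 44, turned round by none and too close to call for none; this pair is among those counted.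

As for a further pair of this class, the gap in electronic energy carries over to free energy as it is, within 0.9 kcal/mol in eight cases of ten; a barrier by itself moves by 1.9 kcal/mol in the median, at least twice as far as a gap (0.4 kcal/mol); how true the harmonic treatment is lies outside these numbers.

Here the gap moves by 1.5 kcal/mol and so lies beyond the 0.9 kcal/mol that eight of ten keep; and the order stands: the lower barrier is the (trimethylsilyl)methyl member's in electronic energy and in free energy.

How often such an estimate holds was counted on some computed cases of the class; for further cases it may hold less often.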